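The case under discussion is drawn as `[CH:9]#[N+:3][S-:4].CC(=O)O[CH:5]=[C:2](C)C>>CC(=O)O[C@H:5]1[S:4][N:3]=[CH:9][C:2]1(C)C`. As drawn, from left to right, this step is a 1,3-dipolar cycloaddition of a nitrile sulfide to an alkene. The nitrile sulfide is a chain of three heavy atoms, C9, N3 and S4, with one hydrogen on C9 as its only substituent; N3 bears the formal positive charge and S4 the formal negative one. In the alkene, C5 carries one hydrogen and the oxygen of an acetoxy group, while C2 carries two methyl groups. The two ends of the chain are the atoms that bond to the alkene. C9-C2 forms between the carbon end and the carbon with the two methyl groups, and S4-C5 forms between the sulfur end and the carbon with the acetoxy group. C2-C5 drops to a single bond, and C9-N3, a triple bond in the drawing of the nitrile sulfide, appears as a double bond in the product. The product is a ring of five atoms, with no formal charge on N3 or S4. It is drawn with one configuration at C5, which now has sulfur and oxygen on the same carbon. A solvent model enters by single points alone, on the geometries optimised in the gas phase; the level is B3LYP-D3(BJ)/def2-SVP throughout, and the kind of energy is electronic; barriers are heights above the separated molecules. This step has a barrier of 6.0 kcal/mol in the gas phase and one of 8.2 kcal/mol in a conductor-like polarizable continuum model of acetonitrile; the shift with the change of medium is +2.2 kcal/mol. Across the 570 steps counted in this class, the median of the shifts is +2.6 kcal/mol, and +1.7 kcal/mol to +4.4 kcal/mol is the span of eight in ten; this step belongs to those counted and lies within that span. With a further step of the class in view, the barrier in the conductor-like model of acetonitrile is estimated as the one in the gas phase plus 2.6 kcal/mol, in most cases within 1.8 kcal/mol, the farthest that the span runs from its median; no error of a continuum model is in that margin, only the spread of the shift; at 1.8 kcal/mol the margin is over half of the median's 2.6 kcal/mol: the rule says which way the barrier shifts rather than how far. Worked through for this step, 6.0 kcal/mol plus 2.6 kcal/mol equals 8.6 kcal/mol, beside 8.2 kcal/mol computed in the conductor-like model of acetonitrile; the two lie 0.4 kcal/mol apart, inside the margin; with nothing added the gap would be 2.2 kcal/mol.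

How often such an estimate holds was counted on some computed cases of the class; for further cases it may hold less often.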